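`O=[S:3]1(=O)[CH2:8][CH:4]=[C:1](F)[CH2:2]1`

The two bonds that have to be broken are C8-S3 and C2-S3, and the changes among the carbon atoms C8, C4, C1 and C2 are read from the same labelled reaction: `O=[S:3]1(=O)[CH2:8][CH:4]=[C:1](F)[CH2:2]1>>O=[S:3]=O.F[C:1]([CH:4]=[CH2:8])=[CH2:2]`. The step drawn here, read from left to right, is a cheletropic loss of sulfur dioxide from a 3-sulfolene to a diene. The reactant `O=[S:3]1(=O)[CH2:8][CH:4]=[C:1](F)[CH2:2]1` is a neutral five-membered ring made of S3, C8, C4, C1 and C2. S3 carries two oxygen atoms, each drawn with a double bond, and its two remaining bonds go to the ring carbons C8 and C2. Both of these carbons are methylene groups, each bearing two hydrogen atoms. Between them lies the ring's one carbon-carbon double bond, C4-C1. C4 bears one hydrogen atom and C1 bears the fluorine atom, the single substituent on the ring. The two sides of the ring therefore differ: C2 is attached to the fluorine-bearing carbon, whereas C8 is attached to the carbon that bears hydrogen. In the reaction as drawn, C8-S3 breaks and C2-S3 breaks in the same step, and one molecule gives two. S3 leaves the ring with its two oxygen atoms as sulfur dioxide, `O=S=O`, and now has no bond to carbon. The four carbon atoms remain joined in one open chain, the diene `[CH2:8]=[CH:4][C:1](=[CH2:2])F`. In this chain C8-C4 rises to a double bond, C1-C2 rises to a double bond, and C4-C1 drops to a single bond. C8 and C2 are now the two methylene ends of the chain, C4 keeps its hydrogen atom, and C1 keeps its fluorine atom. Counted from the reactant at its lowest located minimum; in this class one molecule passes through the saddle point; all at B3LYP-D3(BJ)/def2-SVP, geometries and harmonic frequencies too, as an ideal gas at 298.15 K and 1 atm. Added here are the changes in zero-point energy and thermal enthalpy and the entropy term, which is minus the temperature times the change in entropy. In electronic energy 18.7 kcal/mol, in free energy 16.1 kcal/mol: this reaction's correction comes to -2.6 kcal/mol. By itself the entropy term is -0.8 kcal/mol: on one molecule's way to the saddle point, translation and nearly all rotation stay as they were. 488 reactions of the class are counted: their median correction is -2.6 kcal/mol, and four of five run from -3.3 kcal/mol to -1.8 kcal/mol; here it lies inside that range. For a further reaction of the class: its electronic barrier less 2.6 kcal/mol, margin 0.8 kcal/mol: enough in at least four of five counted reactions. 18.7 kcal/mol less 2.6 kcal/mol leaves 16.1 kcal/mol; computed: 16.1 kcal/mol; the gap, 0.0 kcal/mol, lies inside the margin. On the same geometries the more reliable ωB97M-V/def2-TZVP gives this step an electronic barrier of 32.9 kcal/mol.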